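The bonds to be made and broken are read from the reaction as drawn: `C/[C:1]([N:8]=[N+:3]=[N-:6])=[N:2]\c1ccc(Br)cc1>>C[c:1]1[n:8][n:3][n:6][n:2]1-c1ccc(Br)cc1`. The step drawn here, read from left to right, is an azide-tetrazole ring closure. One bond has to be made, N2-N6, and it closes the ring; no bond has to be broken. On the left stands an imidoyl azide. C1 carries a methyl group and the azide chain through N8, and it is double-bonded to N2, which carries a para-bromophenyl group. The chain runs from N8 through N3 to the terminal N6, with a formal positive charge on N3 and a formal negative charge on N6. On the right stands a neutral tetrazole, a five-membered ring of one carbon and four nitrogens, in the ring order C1, N8, N3, N6, N2. The two molecules are isomers. N2 has two neighbours on the left, C1 and the aryl carbon, and gains N6 as a third on the right; N6 has one neighbour on the left and two on the right. In the Kekulé form of the ring, N2-C1 and N8-N3 drop to single bonds and C1-N8 rises to a double bond. All energies are electronic energies in the gas phase; each reaction energy is taken between the reactant and the product, each at its lowest located minimum; only the level of the energy changes: the geometries are those of B3LYP-D3(BJ)/def2-SVP. At M06-2X/def2-TZVP this step's reaction energy is -14.4 kcal/mol; at ωB97M-V/def2-TZVP it is -17.3 kcal/mol: the reaction energy shifts by -2.9 kcal/mol. Among the 401 steps counted for this class, the same change of level shifts the reaction energy by -2.4 kcal/mol in the median, by -2.9 kcal/mol to -2.2 kcal/mol in eight of ten; among those counted, this step lies at the lower end of that span. For a further step of this class, the class's rule gives its reaction energy at ωB97M-V/def2-TZVP as the one at M06-2X/def2-TZVP less 2.4 kcal/mol, usually to within 0.5 kcal/mol (how far the span above reaches from its median); such a margin covers the move from one level to the other and says nothing of the error left at the second. Applied to this step, the rule turns -14.4 kcal/mol into -16.8 kcal/mol (less 2.4 kcal/mol); at ωB97M-V/def2-TZVP the calculation gives -17.3 kcal/mol; 0.5 kcal/mol apart, inside the margin.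

How often such an estimate holds was counted on some computed cases of the class; for further cases it may hold less often.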